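Which groups stand on the atoms that react? The step is drawn as `[CH2:3]=[CH:4][CH:1]=[CH2:9].O=[N+]([O-])/[CH:6]=[CH:2]/C(F)(F)F>>O=[N+]([O-])[C@@H:6]1[CH2:3][CH:4]=[CH:1][CH2:9][C@H:2]1C(F)(F)F`. C6 bears the nitro group and C2 bears the trifluoromethyl group, so each carbon of the alkene double bond carries one group. C3 and C9 are the methylene ends of the four-carbon chain, and they carry nothing but hydrogen.

Which bonds must change? C3-C6 forms and C9-C2 forms, so two new bonds close a six-membered ring. C4-C1 rises to a double bond. C3-C4 drops to a single bond, C1-C9 drops to a single bond and C6-C2 drops to a single bond. The step drawn here, read from left to right, is a Diels-Alder reaction.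

What should the climb look like from these structures alone? The forecaster reasoned that the nitro group and the trifluoromethyl group would both lower the empty orbital of the alkene. It reasoned that this would make the alkene a very good partner for the diene. The barrier should then sit below that of an unactivated alkene. The diene would also have to pay for adopting its cisoid form, and that payment should add a little to the barrier.

And what should the step release? The forecaster reasoned that two pi bonds would be exchanged for two sigma bonds in a new six-membered ring. It expected the step to run downhill on that account. It also reasoned that electronic energy without zero-point corrections would make the figure more negative still. The forecaster judged that the two substituents on neighbouring ring carbons would add little penalty.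

How high is the barrier, then? What follows is electronic energy at ωB97M-V/def2-TZVP on geometries from B3LYP-D3(BJ)/def2-SVP in the gas phase, with each barrier counted from the separated molecules, wherever nothing else is named. The calculation arrives at an 11.7 kcal/mol barrier in electronic energy above the separated molecules at ωB97M-V/def2-TZVP//B3LYP-D3(BJ)/def2-SVP in the gas phase. The blind forecast of 14.0 kcal/mol for the barrier in electronic energy above the separated molecules at ωB97M-V/def2-TZVP//B3LYP-D3(BJ)/def2-SVP in the gas phase came out 2.3 kcal/mol too high.

Does the level of theory move this number? One set of structures, the saddle point and the minima on both sides as optimised at B3LYP-D3(BJ)/def2-SVP, gives a barrier in electronic energy above the separated molecules in the gas phase of 4.3 kcal/mol at B3LYP-D3(BJ)/def2-SVP, 3.9 kcal/mol at B3LYP-D3(BJ)/6-31G(d), 5.5 kcal/mol at M06-2X/6-31G(d), 13.4 kcal/mol at ωB97X-D/def2-TZVP and 11.7 kcal/mol at ωB97M-V/def2-TZVP. Each level can now be set beside the level of the geometry. Set against B3LYP-D3(BJ)/def2-SVP, B3LYP-D3(BJ)/6-31G(d)//B3LYP-D3(BJ)/def2-SVP moves the barrier, counted from the separated molecules, by 0.4 kcal/mol: the two values count as about the same; both barriers are in electronic energy in the gas phase. Then set against B3LYP-D3(BJ)/def2-SVP, M06-2X/6-31G(d)//B3LYP-D3(BJ)/def2-SVP raises the barrier, counted from the separated molecules, by 1.2 kcal/mol; both barriers are in electronic energy in the gas phase. The third comparison runs the same way: set against B3LYP-D3(BJ)/def2-SVP, ωB97X-D/def2-TZVP//B3LYP-D3(BJ)/def2-SVP raises the barrier, counted from the separated molecules, by 9.1 kcal/mol; both barriers are in electronic energy in the gas phase.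

Does the surrounding medium shift the barrier? Two continuum models of each of two solvents speak to that question. The barrier, counted from the separated molecules, moves by 0.1 kcal/mol on the way from the gas phase into a conductor-like polarizable continuum model of toluene, at B3LYP-D3(BJ)/def2-SVP, in electronic energy: the two values count as about the same. The barrier, counted from the separated molecules, moves by 0.1 kcal/mol on the way from the gas phase into the SMD (solvation model based on density) continuum model of toluene, at B3LYP-D3(BJ)/def2-SVP, in electronic energy: the two values count as about the same. Then comes the second solvent. The barrier, counted from the separated molecules, moves by 0.0 kcal/mol on the way from the gas phase into a conductor-like polarizable continuum model of acetonitrile, at B3LYP-D3(BJ)/def2-SVP, in electronic energy: the two values count as about the same. The barrier, counted from the separated molecules, moves by 0.6 kcal/mol on the way from the gas phase into the SMD (solvation model based on density) continuum model of acetonitrile, at B3LYP-D3(BJ)/def2-SVP, in electronic energy: the two values count as about the same.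

Where does the step lead?

The step has a reaction energy that comes to -50.3 kcal/mol in electronic energy between the minima at the two ends of the path at B3LYP-D3(BJ)/def2-SVP in the gas phase. It also has a reaction energy that comes to -52.3 kcal/mol in electronic energy between the minima at the two ends of the path at ωB97M-V/def2-TZVP//B3LYP-D3(BJ)/def2-SVP in the gas phase. The two sides show a reaction energy that comes to -54.8 kcal/mol in electronic energy between the separate, relaxed molecules of the two sides at ωB97M-V/def2-TZVP//B3LYP-D3(BJ)/def2-SVP in the gas phase. The blind forecast of -40.0 kcal/mol for the reaction energy in electronic energy between the separate, relaxed molecules of the two sides at ωB97M-V/def2-TZVP//B3LYP-D3(BJ)/def2-SVP in the gas phase came out 14.8 kcal/mol too high.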